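You ask: how close can someone come to this barrier and this saddle point from the drawn structures alone?

Let us start with what the forecaster had in front of it. It saw the structures, the bonds that change, the level, the medium and what was asked, and every number of the calculation stayed hidden from it. So we begin where it began, with the drawing. The step as drawn runs `C[C:1](C)=[S+:6][O-:7].COC[C:2](C(=O)OC)=[CH2:9]>>COC[C@@:2]1(C(=O)OC)[O:7][S:6][C:1](C)(C)[CH2:9]1`. As drawn, from left to right, this step is a 1,3-dipolar cycloaddition of a sulfine (a thiocarbonyl oxide) to an alkene. To keep the two molecules apart by name: partner A is `C[C:1](C)=[S+:6][O-:7]`, which bears C1, S6 and O7, and partner B is `[CH2:9]=[C:2](COC)C(=O)OC`, which bears C2 and C9.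

Now read the atoms slowly. C1 bears two methyl groups and is double-bonded to S6, which carries O7. C2 bears the ester group and the methoxymethyl group, and it is double-bonded to the methylene carbon C9. Two bonds form, C1-C9 and O7-C2, and they close a five-membered ring.

From this drawing the forecaster reasoned about which bond would lead. The forecaster pictured C1 as the electron-rich end of the dipole and C9 as the electron-poor end. It expected the ester group on C2 to pull density away from C9. C1 should then attack C9 much as a nucleophile attacks a conjugated ester. The forecaster expected O7-C2 to be long and weakly engaged at the saddle point, since C2 would become quaternary and the oxygen end would be the less reactive terminus. The forecaster judged that the transition state would sit on the early side. For the height of the climb, the forecaster thought that the two methyl groups on C1 and the two substituents on C2 would work against the addition. It also reasoned that one ester group would activate the alkene only weakly.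

Now to the calculation. The optimised saddle point has a single imaginary frequency of 362i cm-1. The structure has a C1-C9 distance of 2.13 Å at the transition state. The forecast of 2.20 Å for C1-C9 is 0.07 Å longer than the calculated value and counts as a hit. Across the other gap stands an O7-C2 distance of 2.31 Å. The forecast of 2.60 Å for O7-C2 is 0.29 Å longer than the calculated value. For comparison, the finished ring has a C1-C9 distance of 1.54 Å at the product end of the path and an O7-C2 distance of 1.45 Å.

Distances alone leave open how far each bond has come, so we need one more measure. The bond orders are of Wiberg's kind, in the IAO basis and the charges are IAO charges, at B3LYP-D3(BJ)/def2-SVP. The saddle point carries a bond order of 0.44 for C1-C9 at the transition state and a bond order of 0.24 for O7-C2. The neighbouring bonds stand at a bond order of 1.22 for C1-S6, a bond order of 1.45 for C9-C2 and a bond order of 1.17 for S6-O7. The two forming bonds have made 35% of their change in bond order on average. The blind forecast that the transition state would be early holds: the saddle point is early.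

On the sequence, along the path O7-C2 lags behind C1-C9. The structure has a synchronicity of 0.73 at the transition state, and of the stretching of the two forming bonds in the imaginary mode, C1-C9 makes up 72%. Along the path the bonds change in one stage.

On the orbital side, the gap from the HOMO of partner A to the LUMO of partner B at B3LYP-D3(BJ)/def2-SVP, 5.1 eV, is smaller than the gap from the HOMO of partner B to the LUMO of partner A at B3LYP-D3(BJ)/def2-SVP, 5.4 eV.

Energies are the last stretch, and they need their convention. Barriers are counted from the complex of the two partners; unless something else is named they are given in free energy (low modes after Grimme, 1 atm), in the gas phase, at ωB97M-V/def2-TZVP//B3LYP-D3(BJ)/def2-SVP. This step's numbers are for its exo transition state. The two distorted partners come next: the electronic distortion energy of partner A at B3LYP-D3(BJ)/def2-SVP in the gas phase, 18.8 kcal/mol, is larger than that of partner B, 10.1 kcal/mol. Across the whole step the calculation has a -17.3 kcal/mol reaction energy in free energy (low modes after Grimme, 1 atm) between the minima at the two ends of the path at ωB97M-V/def2-TZVP//B3LYP-D3(BJ)/def2-SVP in the gas phase.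

Last comes the height of the climb. With the saddle point and the minima on both sides kept as optimised at B3LYP-D3(BJ)/def2-SVP, the barrier in free energy (low modes after Grimme, 1 atm) above the complex of the two partners in the gas phase comes to 20.4 kcal/mol at B3LYP-D3(BJ)/def2-SVP, 24.8 kcal/mol at B3LYP-D3(BJ)/def2-TZVP, 19.2 kcal/mol at PBE0-D3(BJ)/def2-SVP, 23.2 kcal/mol at PBE0-D3(BJ)/def2-TZVP and 27.5 kcal/mol at ωB97M-V/def2-TZVP. The blind forecast of 22.0 kcal/mol for the barrier in free energy (low modes after Grimme, 1 atm) above the complex of the two partners at ωB97M-V/def2-TZVP//B3LYP-D3(BJ)/def2-SVP in the gas phase lies 5.5 kcal/mol under the calculated value.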